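In the reaction `CN(C)C(=O)[CH:5]=[N+:9]=[N-:1].COCC[C:7]#[CH:4]>>COCC[C:7]1=[CH:4][C@@H:5](C(=O)N(C)C)[N:9]=[N:1]1`, two bonds have to be made, C5-C4 and N1-C7. On the way to the product, C5-N9 drops to a single bond and C4-C7 drops from a triple to a double bond. Both nitrogen atoms stay in the molecule: N9 and N1 remain joined to each other and end up as neighbours in the new ring, with C5 on one side and C7 on the other. At the transition state the reacting atoms C5, N9, N1, C7 and C4 form a ring of five atoms, and the drawn product `COCC[C:7]1=[CH:4][C@@H:5](C(=O)N(C)C)[N:9]=[N:1]1` holds the same ring, closed. C5 comes from the diazo compound `CN(C)C(=O)[CH:5]=[N+:9]=[N-:1]`, where it carries a hydrogen and the dimethylamide group; both stay on C5 in the product. C4 and C7 come from the alkyne. C4 is its end carbon and carries a hydrogen, and C7 carries a methylene group. All five members share this much: the same diazo compound, the same two new bonds, the same five ring atoms.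

What differs sits on that methylene group. The varied group stands one carbon away from C7, the atom that takes up N1, while C4, the atom that takes up C5, is the same in every member. In `[CH:4]#[C:7]CCOC` the methylene bears the methoxymethyl group, and two methylene carbons lie between C7 and the oxygen. In `[CH:4]#[C:7]COCC` the ethoxy group stands on the methylene, with one carbon between C7 and the oxygen. The alkyne `C#CCc1ncco1` has the oxazol-2-yl group, a ring of five atoms joined through the carbon that lies between its oxygen and its nitrogen. The alkyne `C#CCOC(=O)OC` has the methoxycarbonyloxy group, where the oxygen on the methylene is bonded to a carbonyl carbon that also bears a methoxy group. The alkyne `C#CCc1ccoc1` has the 3-furyl group, a ring of five atoms with one oxygen, joined through a carbon that has no bond to that oxygen.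

Groups can be drawn up from these structures. The ethoxy and the methoxycarbonyloxy members have an oxygen directly on the methylene; the oxazol-2-yl and the 3-furyl members have a ring carbon there; the methoxymethyl member has a chain carbon there. A second cut puts the methoxymethyl and the ethoxy members side by side: in both, the oxygen bears a plain alkyl group. The drawings assign no height to any of these. How high is the barrier for each member, and how do the groups drawn here stand against one another?

Energies are given in electronic energy at ωB97M-V/def2-TZVP//B3LYP-D3(BJ)/def2-SVP in the gas phase and a barrier is counted from the separated molecules, unless something else is named. For the two members whose oxygen bears a plain alkyl group, the barrier in electronic energy above the separated molecules at ωB97M-V/def2-TZVP//B3LYP-D3(BJ)/def2-SVP in the gas phase for the methoxymethyl member, 20.8 kcal/mol, and that for the ethoxy member, 20.0 kcal/mol, are about the same. On the ring-bearing side, the calculation arrives at a barrier of 18.5 kcal/mol in electronic energy above the separated molecules at ωB97M-V/def2-TZVP//B3LYP-D3(BJ)/def2-SVP in the gas phase for the oxazol-2-yl member. Its partner in that group stands at a barrier of 19.4 kcal/mol in electronic energy above the separated molecules at ωB97M-V/def2-TZVP//B3LYP-D3(BJ)/def2-SVP in the gas phase for the 3-furyl member. That leaves the member with a carbonyl on its oxygen: the lowest barrier in electronic energy above the separated molecules at ωB97M-V/def2-TZVP//B3LYP-D3(BJ)/def2-SVP in the gas phase in the series is 17.1 kcal/mol, for the methoxycarbonyloxy member. The five members span a range of 3.7 kcal/mol between the lowest and the highest value of the barrier in electronic energy above the separated molecules at ωB97M-V/def2-TZVP//B3LYP-D3(BJ)/def2-SVP in the gas phase in the series.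

Which other quantity changes from member to member along with these barriers? Take the reaction energy, from the separate molecules to the ring of the product. For the two alkyl-bearing members, the calculation has a reaction energy for the methoxymethyl member of -51.0 kcal/mol in electronic energy between the separate, relaxed molecules of the two sides at ωB97M-V/def2-TZVP//B3LYP-D3(BJ)/def2-SVP in the gas phase and a reaction energy for the ethoxy member of -52.0 kcal/mol in electronic energy between the separate, relaxed molecules of the two sides at ωB97M-V/def2-TZVP//B3LYP-D3(BJ)/def2-SVP in the gas phase. The ring-bearing pair comes out with a reaction energy for the oxazol-2-yl member of -52.7 kcal/mol in electronic energy between the separate, relaxed molecules of the two sides at ωB97M-V/def2-TZVP//B3LYP-D3(BJ)/def2-SVP in the gas phase and a reaction energy for the 3-furyl member of -51.7 kcal/mol in electronic energy between the separate, relaxed molecules of the two sides at ωB97M-V/def2-TZVP//B3LYP-D3(BJ)/def2-SVP in the gas phase. The member with a carbonyl on its oxygen has a reaction energy for the methoxycarbonyloxy member of -52.9 kcal/mol in electronic energy between the separate, relaxed molecules of the two sides at ωB97M-V/def2-TZVP//B3LYP-D3(BJ)/def2-SVP in the gas phase.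

A second quantity lies in the transition state itself. By bond order is meant the Wiberg bond order in the IAO basis, at B3LYP-D3(BJ)/def2-SVP. How far have C5-C4 and N1-C7 come at that point? In the optimised structures, the transition state is early in all five members. On average the two forming bonds stand at 27% of their change in bond order at the transition state of the methoxymethyl member, and on average the two forming bonds stand at 27% of their change in bond order at the transition state of the ethoxy member. On average the two forming bonds stand at 27% of their change in bond order at the transition state of the oxazol-2-yl member, and on average the two forming bonds stand at 26% of their change in bond order at the transition state of the methoxycarbonyloxy member. On average the two forming bonds stand at 29% of their change in bond order at the transition state of the 3-furyl member.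

The two bonds can also be read apart. C5-C4 has made 31% of its change in bond order at the transition state of the methoxycarbonyloxy member, and N1-C7 has made 21% of its change in bond order. C5-C4 has made 31% of its change in bond order at the transition state of the 3-furyl member, and N1-C7 has made 26% of its change in bond order.

How evenly do the two bonds change in each member? The alkyl-bearing pair shows a synchronicity of 0.89 at the transition state of the methoxymethyl member and a synchronicity of 0.82 at the transition state of the ethoxy member. The ring-bearing pair shows a synchronicity of 0.87 at the transition state of the oxazol-2-yl member and a synchronicity of 0.90 at the transition state of the 3-furyl member. The remaining substituent gives a synchronicity of 0.81 at the transition state of the methoxycarbonyloxy member.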